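`C[CH2:8][C:5](=O)CN.[CH2:1]=[CH2:9]`

Both reactions do the same thing to the same carbon skeleton. A propanoyl compound meets ethene, and the two ethene carbons are inserted between the carbonyl carbon C5 and the methylene carbon C8. C9-C5 forms, C1-C8 forms, C8-C5 breaks, and C9-C1 drops to a single bond. The reacting atoms C5, C8, C1 and C9 form a ring of four atoms at the transition state. The ethyl group, the carbonyl oxygen and the ethene are identical in the two cases.

What is changed is the other group on C5. In `C[CH2:8][C:5](=O)CN.[CH2:1]=[CH2:9]>>C[CH2:8][CH2:1][CH2:9][C:5](=O)CN` it is an aminomethyl group. In `[CH2:1]=[CH2:9].[H]/N=N\[C:5](=O)[CH2:8]C>>[H]/N=N\[C:5](=O)[CH2:9][CH2:1][CH2:8]C` it is a cis diazenyl group, bonded to C5 through nitrogen. The varied group sits directly on an atom that gains one bond and gives up another. What does this swap do to the barrier? Which of the changing bonds responds to it, and do the charges on the four ring atoms shift?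

For the energies, energies are given in electronic energy at B3LYP-D3/TZVP in the gas phase, unless something else is named, and a barrier is counted from the separate reactants, each as the data set optimised it on its own. The energies are the RGD1 data set's own, at B3LYP-D3/TZVP; the set assigned each saddle point to its reaction with a trained classifier and reports no path followed from any of them at a DFT level; bond orders and charges are ours, at B3LYP-D3(BJ)/def2-SVP on the data set's geometries. On the barrier, the computed result is that going from the diazenyl (cis) member to the aminomethyl member raises the barrier in electronic energy at B3LYP-D3/TZVP in the gas phase (above the separate reactants, each as the data set optimised it on its own) by 4.7 kcal/mol, from 66.1 kcal/mol to 70.8 kcal/mol. Where the step finishes comes next: the reaction energy in electronic energy at B3LYP-D3/TZVP in the gas phase (between the molecules of the two sides, each as the data set optimised it on its own) for the diazenyl (cis) member, -23.3 kcal/mol, and that for the aminomethyl member, -23.5 kcal/mol, are about the same. As for the position of the saddle point, the transition state is central in both members.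

Now the bonds, and here the charges are IAO charges and the bond orders are of Wiberg's kind, in the IAO basis, at B3LYP-D3(BJ)/def2-SVP on the data set's geometries. The varied group stands on C5. The bond to ask about at once is the new one to that carbon, C9-C5. Set side by side, the share of its change in bond order that C9-C5 has made at the transition state of the diazenyl (cis) member, 73%, is larger than that at the transition state of the aminomethyl member, 67%. Within each member the same bond can be held against the other two. For the aminomethyl case, at the transition state of the aminomethyl member, C1-C8 is less advanced than C9-C5, and at the transition state of the aminomethyl member, C9-C5 is further along than C8-C5. For the diazenyl case, at the transition state of the diazenyl (cis) member, C9-C5 is further along than C1-C8, and C9-C5 is further along than C8-C5 at the transition state of the diazenyl (cis) member. For the remaining quantities, the two members are about the same in the share of its change in bond order that C1-C8 has made, the share of its change in bond order that C8-C5 has made and the charge on C9, all at the transition state.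

The charges on the other ring atoms are what is left. On the carbonyl carbon itself, the charge on C5 at the transition state of the diazenyl (cis) member, 0.36 e, is more positive than that at the transition state of the aminomethyl member, 0.32 e. On the methylene carbon that parts from it, the charge on C8 at the transition state of the diazenyl (cis) member, -0.28 e, is more positive than that at the transition state of the aminomethyl member, -0.31 e. On the ethene carbon that takes up this methylene, the charge on C1 at the transition state of the diazenyl (cis) member, -0.10 e, is more positive than that at the transition state of the aminomethyl member, -0.14 e. Which of these charges goes with the barrier in the pair?

In this pair the lower barrier in electronic energy at B3LYP-D3/TZVP in the gas phase goes with the less negative charge on C1 at the transition state.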